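I start where the forecaster started. On seeing `C=C[N:1]=[N+:3]=[N-:9].CS(=O)(=O)[C:5](C)=[CH2:7]>>C=C[N:1]1[N:3]=[N:9][CH2:7][C@@:5]1(C)S(C)(=O)=O`, the forecaster thought of the azide as the dipole and of the alkene with its sulfonyl group as the dipolarophile. The step drawn here, read from left to right, is a 1,3-dipolar cycloaddition of an azide to an alkene. Partner A is `C=C[N:1]=[N+:3]=[N-:9]`, which bears N1, N3 and N9, and partner B is `[CH2:7]=[C:5](C)S(C)(=O)=O`, which bears C5 and C7.

I read the drawing before anything else. N1 bears the vinyl group. C5 bears a methyl group and the methylsulfonyl group. C7 is a methylene end. Two bonds form, N1-C5 and N9-C7. The product holds a five-membered ring.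

Now its reasoning, one step at a time. The forecaster mistook N9 for the nucleophilic end of the dipole, which in an azide is the substituted nitrogen, N1. It reasoned that the sulfonyl group should leave C7 as the electrophilic end of the alkene. On those premises, that pairing should lead, and N9-C7 should be the shorter forming bond. It expected N1-C5 to trail, since C5 should be the poorer electrophile with two groups on it. The forecaster guessed a length for each of the two bonds on these lines.

The forecaster thought the barrier would come from several costs. It expected the linear azide to resist bending. It thought the vinyl group on N1 would make that dearer. It expected the methyl group on C5 to add a cost to the bond that trailed. It reasoned that tying two molecules into one ring should carry an entropy penalty. The forecaster concluded that these costs would reach a definite figure in free energy.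

It judged that both forming bonds would stay beyond their final lengths while the azide and the alkene would have bent only in part. It concluded that the transition state should be central.

That is the forecast. I turn to the calculation and take one question at a time.

What kind of path is it? The path runs in one stage. The saddle point has a single imaginary frequency of 379i cm-1.

Now the bond at C5. The optimised structure has N1-C5 at 2.14 Å at the transition state. The forecast of 2.45 Å for N1-C5 turned out 0.31 Å too long.

Turning to the bond at C7, the same structure has N9-C7 at 2.05 Å. The forecast of 2.10 Å for N9-C7 turned out 0.05 Å too long, which counts as a hit. The ring then closes with N1-C5 at 1.45 Å at the product end of the path and N9-C7 at 1.47 Å.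

I need a measure of bonding now. By bond order is meant the Wiberg bond order in the IAO basis, by charge the IAO charge, at B3LYP-D3(BJ)/def2-SVP. I read N1-C5 with a bond order of 0.32 at the transition state and N9-C7 with a bond order of 0.42. The azide chain and the alkene carry N1-N3 with a bond order of 1.40, C5-C7 with a bond order of 1.49 and N3-N9 with a bond order of 2.07.

How far along is that? N1-C5 has covered 32% of the way to its product bond order, and N9-C7 has covered 42% of the way to its product bond order. The two forming bonds have made 37% of their change in bond order on average, with a synchronicity of 0.87 at the transition state. As for the position along the path, the blind forecast that the transition state would be central does not hold: the transition state is early.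

Next the frontier orbitals. The gap from the HOMO of partner A to the LUMO of partner B at B3LYP-D3(BJ)/def2-SVP, 5.7 eV, is smaller than the gap from the HOMO of partner B to the LUMO of partner A at B3LYP-D3(BJ)/def2-SVP, 6.6 eV.

Then the energies, and I fix their terms first. Energies are given in free energy (harmonic, 1 atm) at ωB97M-V/def2-TZVP//B3LYP-D3(BJ)/def2-SVP in the gas phase and a barrier is counted from the separated molecules, unless something else is named. The step as a whole comes out with a reaction energy of -13.9 kcal/mol in free energy (harmonic, 1 atm) between the separate, relaxed molecules of the two sides at ωB97M-V/def2-TZVP//B3LYP-D3(BJ)/def2-SVP in the gas phase.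

What does the climb cost each partner? The electronic distortion energy of partner A at B3LYP-D3(BJ)/def2-SVP in the gas phase, 22.9 kcal/mol, is larger than that of partner B, 9.5 kcal/mol. The 22.9 kcal/mol of electronic energy to distort partner A, the 9.5 kcal/mol of electronic energy to distort partner B and the electronic interaction energy of -23.3 kcal/mol between them add up to the barrier of 9.1 kcal/mol in electronic energy above the separated molecules at B3LYP-D3(BJ)/def2-SVP in the gas phase.

One question remains: how high is the climb across the methods?

On the geometries optimised at B3LYP-D3(BJ)/def2-SVP, the saddle point's and those of the minima on both sides, the barrier in free energy (harmonic, 1 atm) above the separated molecules in the gas phase comes to 23.3 kcal/mol at B3LYP-D3(BJ)/def2-SVP, 32.5 kcal/mol at B3LYP/6-31G(d), 23.6 kcal/mol at B3LYP-D3(BJ)/6-31G(d), 28.5 kcal/mol at PBE0-D3(BJ)/def2-TZVP and 31.7 kcal/mol at ωB97M-V/def2-TZVP. The blind forecast of 29.0 kcal/mol for the barrier in free energy (harmonic, 1 atm) above the separated molecules at ωB97M-V/def2-TZVP//B3LYP-D3(BJ)/def2-SVP in the gas phase turned out 2.7 kcal/mol too low.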